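Start with the groups beside each moving bond; your question about the two climbs begins there. In `[c:2]1([F:3])[c:8]([cH:7]ccc1)-[c:5]1[c:1]2CN(Cc3cc(cc(c3)C(F)(F)F)C(F)(F)F)C(COc2nc[cH:4]1)=O`, compound P, a fluorine-bearing benzene ring meets a pyridine ring at C8-C5. Next to the axis of compound P, C2 bears a fluorine, C7 bears a hydrogen, C1 belongs to a fused ring and C4 bears a hydrogen. In `[c:14]1(-[c:13]2[cH:16]ccc[c:17]2[F:15])[c:11]2[n:18]c(c(n2cc([cH:12]1)Cl)[N+]([O-])=O)CS(=O)(=O)c1ccccc1`, compound Q, a fluorine-bearing benzene ring meets, at C14-C13, a six-membered ring that shares a nitrogen with a five-membered ring. Around C14-C13 of compound Q, C11 belongs to a fused ring, C12 bears a hydrogen, C17 bears a fluorine and C16 bears a hydrogen. Both drawings are alike in this: a benzene ring with fluorine on one flank and hydrogen on the other faces a six-membered ring with one hydrogen-bearing flank and one fused flank. The difference lies mainly on the fused flank, where C1 carries the methylene of a seven-membered ring and C11 carries N18 of a five-membered ring. In compound Q, the carbon beside C12 also bears chlorine. The step, each time, is the passage of two linked aromatic rings through a common plane. Every bond stays in place throughout, and only the angle between the rings changes. The source of both energies and geometries is OrbMol v2, a neural network potential. Now follow the flanks through each turn. Going through the plane brings C2 of compound P past C4 and C7 past C1. The twist about C8-C5 of compound P moves from about 65° through 9° at the transition state to about 80°. Where C2 of compound P passes C4, F3···H4 closes to 1.95 Å in the transition state. In the flat form of compound Q C11 lines up with C16, and C12 with C17. The twist of one ring against the other of compound Q goes from about 40° before the turn to 2° in the transition structure and to about 45° after the turn. Where C11 of compound Q passes C16, the nearest approach is N18···H16 at 2.07 Å. Where C12 of compound Q passes C17, H12···F15 closes to 1.98 Å in the transition state. C14-C13 of compound Q is 1.48 Å before the turn, 1.49 Å in the transition state and 1.48 Å after the turn. The zero is the starting minimum, with gas-phase electronic energy. The calculation gives a barrier of 17.2 kcal/mol for compound P and a climb of 3.9 kcal/mol to the saddle point for compound Q. Each barrier comes from one starting conformer only. Counted from the start, the final form of compound P is 1.0 kcal/mol higher, and end minus start of compound Q is 0.6 kcal/mol, too little to call one the lower. One transition state was found in each molecule, and others may exist. Now set the two climbs side by side. The barrier of compound P is 13.3 kcal/mol higher than that of compound Q. Read that gap with one caution in mind. The molecules differ in more than the groups next to the axis. Among those distant groups are the nitro and phenylsulfonyl groups of compound Q and the benzyl group with its pair of trifluoromethyl groups in compound P. The potential stands in for ωB97M-V in def2-TZVPD.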